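`C=C[C:1]#[N+:9][O-:7].C[C:2](C1CC1)=[S:3]`

Two bonds have to be made, C1-S3 and O7-C2, and what has to be broken? Start from the drawing: `C=C[C:1]#[N+:9][O-:7].C[C:2](C1CC1)=[S:3]>>C=C[C:1]1=[N:9][O:7][C@@:2](C)(C2CC2)[S:3]1`.

The step drawn here, read from left to right, is a 1,3-dipolar cycloaddition of a nitrile oxide to a thiocarbonyl group.

Take the left side, where you have two molecules. One is `C=C[C:1]#[N+:9][O-:7]`, a nitrile oxide: C1 is triple-bonded to N9, N9 carries a formal plus charge, and O7, bonded to N9, carries a formal minus charge. C1 also bears a vinyl group. The other is `C[C:2](=[S:3])C1CC1`, a thioketone: C2 is double-bonded to S3 and bears a methyl group and a cyclopropyl group.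

Now the right side, where you have one molecule, `C=C[C:1]1=[N:9][O:7][C@@:2](C)(C2CC2)[S:3]1`. What is it? It is a ring of five atoms, running C1, N9, O7, C2, S3 and back to C1. So what about the bonds to be broken? As drawn, no two bonded atoms part company. S3-C2 drops to a single bond, and C1-N9, triple on the left, is drawn double on the right. What has become of the formal charges? They are gone: N9 and O7 are both drawn neutral in the ring. And C2? It is now a stereocentre, with methyl, cyclopropyl, O7 and S3 as four different groups, and the product is drawn as one of its two mirror forms.

Geometries, harmonic frequencies and energies are all computed at B3LYP-D3(BJ)/def2-SVP in the gas phase; in this class two molecules become one; a reaction energy here is the product side's energy less the reactant side's, taken between the separate, relaxed molecules of the two sides. For this step the calculation gives a reaction energy of -38.0 kcal/mol in electronic energy and of -34.9 kcal/mol with zero-point energy: its correction is +3.1 kcal/mol. Zero-point energy is what vibrations hold even at absolute zero; one molecule made from two has more vibrations than the two had together. Class aside, over 22,029 computed steps in which two molecules become one, none larger than 28 non-hydrogen atoms, the corrections have their median at +4.5 kcal/mol; +3.4 kcal/mol to +5.6 kcal/mol holds four in five; so a step of no known class is estimated by its electronic reaction energy plus 4.5 kcal/mol, with 1.1 kcal/mol as the margin. That margin comes from the classes counted, most of them cycloadditions, and holds less often outside them. For the 71 steps counted in this class alone the correction has a median of +3.1 kcal/mol and spans +2.5 kcal/mol to +4.1 kcal/mol in four cases of five; the step told here stands inside that range. With the class known, add 3.1 kcal/mol to a further step's electronic reaction energy to get the one with zero-point energy, with a margin of 1.0 kcal/mol, that range's farthest reach from its median; what the margin covers is the correction's spread, not the error of a reaction energy. Here the rule by the count of molecules yields -33.5 kcal/mol and the calculation -34.9 kcal/mol: a gap of 1.4 kcal/mol, outside that rule's margin of 1.1 kcal/mol. With the class's median, -38.0 kcal/mol plus 3.1 kcal/mol, the estimate for this step, -34.9 kcal/mol, meets the computed value to the tenth; here the class's rule comes nearer. With the geometries unchanged, a better level, ωB97M-V/def2-TZVP, gives this step an electronic reaction energy of -45.6 kcal/mol.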